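In `Br[C:2]#[N+:1][O-:6].O=C(c1ccco1)[CH:7]=[CH2:3]>>O=C(c1ccco1)[C@H:7]1[O:6][N:1]=[C:2](Br)[CH2:3]1` the bonds to be made are C2-C3 and O6-C7, and no bond breaks outright: C2-N1 drops to a double bond and C3-C7 drops to a single bond. One partner is `[O-:6][N+:1]#[C:2]Br`, a nitrile oxide with bromine on C2. Its chain of C2, N1 and O6 is drawn with a triple bond from carbon to nitrogen and a single bond from nitrogen to oxygen. N1 bears a formal positive charge and O6 a formal negative charge. The other partner is `[CH2:3]=[CH:7]C(=O)c1ccco1`. Its alkene runs from the terminal methylene carbon C3 to C7, and C7 is bonded to a carbonyl carbon that links it to a furan ring.

The labels fix which end of each partner meets which. C2, the carbon that bears bromine, is joined to the methylene end C3. O6 is joined to C7, the alkene carbon next to the carbonyl group. The product is therefore `O=C(c1ccco1)[C@@H:7]1[CH2:3][C:2](Br)=[N:1][O:6]1`, with a ring that runs through O6, N1, C2, C3 and C7. Bromine remains on C2, which is now doubly bonded to N1. C3 is the ring methylene between C2 and C7, and the furan-bearing carbonyl group is attached to C7, directly beside the ring oxygen O6. The formal charges on N1 and O6 are gone as drawn, and C7 is drawn as a stereocentre in the product. The furan ring and the carbonyl group are drawn alike on both sides of the reaction. At the saddle point the reacting atoms form a ring of five atoms, and the carbonyl group is s-cis to the reacting C3-C7 double bond.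

No structure was relaxed in a solvent: each number there rests on single points at the gas-phase geometries and is set against the gas phase; energies are electronic, at B3LYP-D3(BJ)/def2-SVP, the barrier counted from the complex of the two partners; 0.5 kcal/mol or less counts as about the same. The calculation finds a barrier of 8.4 kcal/mol in the gas phase for this step. In the conductor-like model acetonitrile leaves the barrier unchanged to the tenth of a kcal/mol and toluene leaves it unchanged to the tenth of a kcal/mol: both count as about the same as in the gas phase. In SMD acetonitrile lowers the barrier by 0.7 kcal/mol and toluene lowers it by 0.4 kcal/mol: the second counts as about the same as in the gas phase. Between the conductor-like model and SMD the barrier differs most for acetonitrile: by 0.7 kcal/mol, SMD's being the lower. The charges are IAO charges. The labelled atoms are C2, N1 and O6 of the nitrile oxide and C3 and C7 of the alkene; at them C2-C3 and O6-C7 form, C2-N1 drops to a double bond, C3-C7 drops to a single bond, and O6-N1 is drawn as a single bond on both sides. Signs aside, the labelled atoms bear 0.19 e less charge at the transition state than at the reactant end of the path. Take 100 steps computed alike whose labelled atoms bear over 0.10 e less charge, signs aside, at the transition state: acetonitrile in the conductor-like model lowers the barrier in 31 of them, leaves it about the same in 36 and raises it in 33; this step is among the 36 with about the same barrier; in SMD acetonitrile lowers this step's barrier.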